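An amide group and a hydroxymethyl group sit side by side in the reactant of `N[C:2](=O)[CH:8](CO)[CH:5]=[CH2:9]>>N[C:2](=O)[CH2:9]/[CH:5]=[CH:8]/CO`. C2 is the amide carbon, and it is bonded to C8. C8 also carries the hydroxymethyl group and the alkene carbon C5. C5 is doubly bonded to the methylene end C9, which bears no other group.

As drawn, C2-C8 breaks and C9-C2 forms. C8-C5 rises to a double bond, and C9-C5 drops to a single bond. The hydroxymethyl group stays on C8. The reacting atoms form a ring of four atoms at the transition state.

What should one expect from these structures? The forecaster reasoned that no other atoms would change their connections, and it concluded that the path should run as one event in one stage. The forecaster thought that a carbon shift through a four-membered arrangement should stay costly despite help from the carbonyl group. It guessed a figure for the barrier on that ground. The forecaster reasoned that a terminal alkene going over to an internal one should make the step mildly exothermic, and that this would keep the transition state near the middle of the path. The forecaster argued that breaking at the more substituted C8 should release a stabilised delocalised fragment, and it expected C2-C8 to stretch appreciably before C9-C2 gained much bonding.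

Now the path itself. Unless something else is named, an energy here is an electronic energy at B3LYP-D3(BJ)/def2-SVP in the gas phase, and a barrier is counted from the minimum at the reactant end of the path. Throughout, the bond orders are of Wiberg's kind, in the IAO basis. Look at C2 and the two carbons C8 and C9: 2% into the stretch of the path in which the bonds change, the electronic energy at B3LYP-D3(BJ)/def2-SVP in the gas phase stands at 23.9 kcal/mol above the minimum at the reactant end of the path; C9-C2 is 2.59 Å long (bond order 0.04), C2-C8 is 1.64 Å long (0.88).

Where does the transition state lie? The transition state comes at 55% of the stretch of the path in which the bonds change. What do C9-C2 and C2-C8 look like there? 55% into the stretch of the path in which the bonds change, the electronic energy at B3LYP-D3(BJ)/def2-SVP in the gas phase stands at 78.4 kcal/mol above the minimum at the reactant end of the path; C9-C2 is 2.15 Å long (bond order 0.31), C2-C8 is 2.15 Å long (0.29). The blind forecast that the transition state would be central holds: the two forming and breaking bonds have made 51% of their change in bond order at the transition state, on average: by that measure (under 40% early, over 60% late) it is central; where it lies on the way, in per cent of the stretch, is another measure.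

Do the two bonds change together or one after the other? The blind forecast that C2-C8 would change before C9-C2 along the path holds: along the path C2-C8 changes before C9-C2. In the calculation, C2-C8 reaches half of its change at 43% of the stretch of the path in which the bonds change, and C9-C2 reaches half of its change at 64% of that stretch.

How many stages does the path have? The blind forecast that the path would run in one stage holds: the path has a single stage.

How high is the climb to the transition state? The calculation gives a barrier in electronic energy above the minimum at the reactant end of the path at ωB97M-V/def2-TZVP//B3LYP-D3(BJ)/def2-SVP in the gas phase that comes to 82.5 kcal/mol. The path's own profile has a barrier in electronic energy above the minimum at the reactant end of the path at B3LYP-D3(BJ)/def2-SVP in the gas phase that comes to 78.4 kcal/mol. The blind forecast of 46.0 kcal/mol for the barrier in electronic energy above the minimum at the reactant end of the path at B3LYP-D3(BJ)/def2-SVP in the gas phase came out 32.4 kcal/mol too low.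

Look once more at C9-C2 and C2-C8: 74% into the stretch of the path in which the bonds change, the electronic energy at B3LYP-D3(BJ)/def2-SVP in the gas phase stands at 64.1 kcal/mol above the minimum at the reactant end of the path; C9-C2 is 1.94 Å long (bond order 0.64), C2-C8 is 2.34 Å long (0.12). At 74% of that stretch the path is not yet at its end: the energy there lies 64.7 kcal/mol above the minimum at the product end of the path. The step comes with a -0.6 kcal/mol reaction energy in electronic energy between the minima at the two ends of the path at B3LYP-D3(BJ)/def2-SVP in the gas phase.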